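The case under discussion is drawn as `c1(c(C(N(C[CH:9]=[CH2:8])c2c(F)ccc(-c3oc4c(n3)cccc4)[c:3]2)=O)cncc1)Cl>>c1(oc2c(cccc2)n1)-c1[c:3]2c(c(F)cc1)N(C[C@H:9]2[CH2:8])C(c1c(Cl)ccnc1)=O`. In the reactant the radical centre is C3, a carbon of the fluorinated benzene ring. One ring neighbour of C3 carries the benzoxazole substituent and the other carries the amide nitrogen, while the fluorine stands on the next ring carbon beyond the nitrogen-bearing one. The nitrogen also bears the chloropyridine carbonyl group and the allyl group, whose methylene joins it to C9. C9 is doubly bonded to the terminal carbon C8. The reaction is a five-membered ring closure by an aryl radical on an allyl group.

In the drawn change C9-C3 forms and C8-C9 drops to a single bond; no bond breaks. The new ring in the product holds C3, C9, the methylene, the nitrogen and the nitrogen-bearing ring carbon, and the radical centre is now C8.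

How far apart are the two ring-closing carbons at the transition state, and how much has the double bond lengthened there? The reactant has C8-C9 of length 1.32 Å at the reactant end. The transition state has C9-C3 measuring 2.29 Å in the transition state, with C8-C9 of length 1.35 Å in the transition state. The structure on the other side has C9-C3 measuring 1.53 Å at the path's product end, with a C8-C9 separation of 1.48 Å at the product end.

How high is the barrier, and where does the step finish in energy? For the energies, counting starts at the minimum on the reactant side, with gas-phase electronic energy. The origin of energies and structures is OrbMol v2, which is a neural network potential. The calculation gives the step a 2.4 kcal/mol barrier. It comes with a reaction energy of -32.4 kcal/mol, between the path's two minima. The path was traced from a single initial conformer. The potential approximates ωB97M-V in def2-TZVPD.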